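Start with what sits where in `CS(=O)(=O)[C:1]([CH:4]=[CH2:6])=[CH2:2].COC(=O)OC[CH:3]=[O:9]>>COC(=O)OC[C@@H:3]1[CH2:6][CH:4]=[C:1](S(C)(=O)=O)[CH2:2][O:9]1`. A methylsulfonyl group sits on C1, and C1 is joined to C2 and to C4, with C6 at the far end beyond C4. On the other partner, C3 is the aldehyde carbon, double-bonded to O9, and it carries a methylene that bears the methyl carbonate group.

As drawn, from left to right, this step is a hetero-Diels-Alder reaction of a diene with a heterodienophile.

What must change? Two bonds form: C6-C3 and C2-O9. C3-O9, C1-C2 and C6-C4 each drop to a single bond, and C4-C1 rises to a double bond. The drawn product therefore holds a ring of six atoms with O9 in it.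

What could you foresee from this? The forecaster reasoned that the sulfonyl group pulls electron density away from the diene, so that an unactivated aldehyde should find no strong pairing with it. Such a mismatch should show in the barrier. The forecaster reasoned that the step trades a carbon-oxygen pi bond and a carbon-carbon pi bond for two sigma bonds. It expected the reaction to be clearly downhill and to release less than an all-carbon ring closure would, because the carbonyl pi bond lost should be strong.

So how high is the barrier? The level is ωB97M-V/def2-TZVP//B3LYP-D3(BJ)/def2-SVP in the gas phase, the energies are given in electronic energy and a barrier is counted from the separated molecules, unless something else is named. The transition state computed for this step is the exo one; the endo one lies lower in energy. You start from a barrier that comes to 20.4 kcal/mol above the separated molecules, in electronic energy at ωB97M-V/def2-TZVP//B3LYP-D3(BJ)/def2-SVP in the gas phase. On the height of this climb, the blind forecast of 26.0 kcal/mol for the barrier in electronic energy above the separated molecules at ωB97M-V/def2-TZVP//B3LYP-D3(BJ)/def2-SVP in the gas phase came out 5.6 kcal/mol too high.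

Now change the kind of energy. Zero-point energy is the vibrational energy that a molecule keeps even in its lowest state. With that term in place you have a barrier that comes to 22.6 kcal/mol above the separated molecules, in electronic energy with zero-point energy at ωB97M-V/def2-TZVP//B3LYP-D3(BJ)/def2-SVP in the gas phase. Enthalpy comes next, with a barrier that comes to 21.7 kcal/mol above the separated molecules, in enthalpy at ωB97M-V/def2-TZVP//B3LYP-D3(BJ)/def2-SVP in the gas phase. And free energy? There you get a barrier that comes to 36.0 kcal/mol above the separated molecules, in free energy (harmonic, 1 atm) at ωB97M-V/def2-TZVP//B3LYP-D3(BJ)/def2-SVP in the gas phase. Treat the low modes differently and you have a barrier that comes to 37.2 kcal/mol above the separated molecules, in free energy (low modes after Grimme, 1 atm) at ωB97M-V/def2-TZVP//B3LYP-D3(BJ)/def2-SVP in the gas phase. Change the standard state, and the harmonic treatment gives a barrier that comes to 34.1 kcal/mol above the separated molecules, in free energy (harmonic, 1 M) at ωB97M-V/def2-TZVP//B3LYP-D3(BJ)/def2-SVP in the gas phase. The low-mode treatment then gives a barrier that comes to 35.3 kcal/mol above the separated molecules, in free energy (low modes after Grimme, 1 M) at ωB97M-V/def2-TZVP//B3LYP-D3(BJ)/def2-SVP in the gas phase.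

What do other methods give on the same geometries? On the geometries optimised at B3LYP-D3(BJ)/def2-SVP, the saddle point's and those of the minima on both sides, the barrier in electronic energy above the separated molecules in the gas phase comes to 14.0 kcal/mol at B3LYP-D3(BJ)/def2-SVP, 20.8 kcal/mol at M06-2X/def2-TZVP, 20.3 kcal/mol at ωB97X-D/6-311+G(d,p) and 20.4 kcal/mol at ωB97M-V/def2-TZVP. With B3LYP-D3(BJ)/def2-SVP as the reference, M06-2X/def2-TZVP//B3LYP-D3(BJ)/def2-SVP gives a barrier, counted from the separated molecules, that is 6.8 kcal/mol higher, in electronic energy in the gas phase. Likewise, with B3LYP-D3(BJ)/def2-SVP as the reference, ωB97X-D/6-311+G(d,p)//B3LYP-D3(BJ)/def2-SVP gives a barrier, counted from the separated molecules, that is 6.3 kcal/mol higher, in electronic energy in the gas phase.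

And a continuum solvent? At B3LYP-D3(BJ)/def2-SVP, in electronic energy, a conductor-like polarizable continuum model of acetonitrile in place of the gas phase raises the barrier, counted from the separated molecules, by 2.3 kcal/mol. Alongside it, at B3LYP-D3(BJ)/def2-SVP, in electronic energy, the SMD (solvation model based on density) continuum model of acetonitrile in place of the gas phase raises the barrier, counted from the separated molecules, by 1.8 kcal/mol. Finally, at B3LYP-D3(BJ)/def2-SVP, in electronic energy, a conductor-like polarizable continuum model of toluene in place of the gas phase raises the barrier, counted from the separated molecules, by 1.2 kcal/mol.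

Where does the step lead? The path ends with a -21.9 kcal/mol reaction energy between the minima at the two ends of the path, in electronic energy at ωB97M-V/def2-TZVP//B3LYP-D3(BJ)/def2-SVP in the gas phase. The geometry's own method gives a -18.8 kcal/mol reaction energy between the minima at the two ends of the path, in electronic energy at B3LYP-D3(BJ)/def2-SVP in the gas phase. The calculation also has a -31.7 kcal/mol reaction energy between the separate, relaxed molecules of the two sides, in electronic energy at ωB97M-V/def2-TZVP//B3LYP-D3(BJ)/def2-SVP in the gas phase. The blind forecast of -20.0 kcal/mol for the reaction energy in electronic energy between the separate, relaxed molecules of the two sides at ωB97M-V/def2-TZVP//B3LYP-D3(BJ)/def2-SVP in the gas phase came out 11.7 kcal/mol too high.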